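`[Rh+2:3]<-1<-2<-3<-4(<-[n:1]5c(nccc5Sc5ccc(cc5)Cl)-c5ccnc[cH:4]5)(<-[cH]5[cH]1[cH]4[cH-]2[cH]53)[O:2]C(=[O:6])C`

Start with what sits on the metal, the groups gathered around Rh3 in this step: `[Rh+2:3]<-1<-2<-3<-4(<-[n:1]5c(nccc5Sc5ccc(cc5)Cl)-c5ccnc[cH:4]5)(<-[cH]5[cH]1[cH]4[cH-]2[cH]53)[O:2]C(=[O:6])C>>[Rh+2:3]<-1<-2<-3<-4<-5(<-[O:2]=C([OH:6])C)(<-[cH]6[cH-]5[cH]4[cH]2[cH]63)[c:4]2c(-c3nccc([n:1]31)Sc1ccc(cc1)Cl)ccnc2`

The ligands on Rh3 at the start include cyclopentadienyl and acetate. N1 sits on Rh3 as well; it belongs to a six-membered ring with a second ring nitrogen, and that ring carries a chlorophenyl group through sulfur on one side and a pyridine ring on the other. Both geometries and energies come from a neural network potential named OrbMol v2. C4 is a carbon of that pyridine ring, holding H4, beside the carbon that links the two rings. O2 ties the acetate to Rh3, and O6 is its free carbonyl oxygen. What happens here is a metalation of an aromatic carbon by rhodium, with the proton passed to a bound carboxylate. In the drawing Rh3-C4 and H4-O6 form while C4-H4 breaks. The new bond closes a five-membered ring through Rh3, N1, the two linking carbons and C4, while the acetate turns into acetic acid, still sitting on Rh3 through O2.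

The drawing leaves the geometry open. How far does C4 sit from the metal, and how does that distance develop along the step? At the start C4 is within reach of Rh3, a contact that is not drawn. Rh3-C4 is 2.46 Å at the outset, 2.20 Å at the top and 2.03 Å at the finish. Where is the hydrogen at the top? At the outset C4-H4 is 1.09 Å, at the top 1.26 Å. At the top H4-O6 is 1.41 Å, at the finish 0.98 Å. Does it travel in a line between C4 and O6? At the top the angle C4-H4-O6 comes to 167°. What do the groups that stay on the metal do meanwhile? At the top Rh3-N1 reads 2.12 Å; it is 2.11 Å at the outset and 2.11 Å at the finish. At the top Rh3-O2 measures 2.06 Å; it is 2.02 Å at the outset and 2.14 Å at the finish. What angles does the metal hold around the new bond? At the top the angle O2-Rh3-C4 comes to 100°. The angle N1-Rh3-C4 goes from 77° at the top to 79° at the finish.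

Now the energies, with the fine print first. OrbMol v2 was fitted to ωB97M-V/def2-TZVPD, and a small network taught at that level on similar steps corrected the electronic energies. The system is a cation with one charge, treated without a counterion. Zero-point energy is not part of the electronic energies, while a hydrogen moves in this step. Gas-phase electronic energy is meant, measured from the starting form. The step has to clear a 5.0 kcal/mol barrier. The barrier rests on a single initial conformer. The barrier counts from the form with one free carboxylate arm, not from the chelate. The end lies 15.8 kcal/mol below the start. The finished metallacycle faces a return barrier of 20.8 kcal/mol.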